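`[Pd+:5]<-1([C@@H:1]([CH2:6]c2c(C)c3NC(/C(c3cc2)=C2/C(NC(=S)S2)=O)=O)C(OC)=O)<-[P:4](c2ccccc2)(c2ccccc2)CC[P:3]1(c1ccccc1)c1ccccc1`

You asked where to look first in this step, and my answer is at what stays put. P3 and P4 stay on Pd5, with their four phenyl groups and the ethane bridge between them. The methyl ester stays on C1. C6 keeps its benzene ring, which carries a methyl group on the neighbouring carbon and a fused lactam ring. That lactam ring reaches through an exocyclic double bond to a second ring holding sulfur, a thione and an amide. All of this outer framework keeps its bonds.

Now the whole step: `[Pd+:5]<-1([C@@H:1]([CH2:6]c2c(C)c3NC(/C(c3cc2)=C2/C(NC(=S)S2)=O)=O)C(OC)=O)<-[P:4](c2ccccc2)(c2ccccc2)CC[P:3]1(c1ccccc1)c1ccccc1>>[PdH+:5]<-1<-2(<-[P:4](c3ccccc3)(c3ccccc3)CC[P:3]1(c1ccccc1)c1ccccc1)<-[CH:1](C(OC)=O)=[CH:6]2c1c(c2NC(=O)/C(=C3\SC(=S)NC3=O)c2cc1)C`. The step is the loss of a beta hydrogen from a cationic palladium alkyl to the metal. Every length and energy below has one origin. Both geometries and energies were taken from OrbMol v2 (a neural network potential). At the start Pd5 carries bis(diphenylphosphino)ethane. The drawing also puts C1 directly on the metal, with C6 as its neighbour and H6 sitting on C6. By the drawing, Pd5-H6 forms, and C6-H6 breaks; C6 joins Pd5 as part of the bound alkene.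

The drawing leaves some questions open. Does the metal already touch H6 at the start? The drawing leaves it out, but at the start H6 and C6 are already held by Pd5, an agostic contact. Which atoms stand across the metal from each other at the two ends? At the start C1 stands across Pd5 from P4, at the end the former H6 from P3, and no rearranged form was calculated. How do the ester and the benzene ring lie on the new alkene? The bound alkene ends with its two groups on opposite sides of the double bond. Does anything balance the charge on Pd5? The system is a singly charged cation, taken without a counterion.

Now follow the moving hydrogen through the three points. C6-H6 is 1.16 Å before the step and 1.69 Å in the transition state. Pd5-H6 runs from 1.60 Å at the saddle to 1.57 Å after the step. Next come the two carbons and the bond that joins them. Pd5-C6 is 2.34 Å before the step and 2.25 Å at the saddle. Pd5-C1 runs from 2.05 Å before the step to 2.15 Å in the transition structure and to 2.29 Å after the step. At the transition state C1-C6 reads 1.41 Å; it is 1.50 Å before the step and 1.37 Å after the step. Finish with the two phosphorus atoms, read side by side. Pd5-P3 passes from 2.23 Å before the step to 2.31 Å in the transition state and to 2.35 Å after the step. Pd5-P4 is 2.34 Å before the step, 2.28 Å at the saddle point and 2.24 Å after the step.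

That leaves the energies. OrbMol v2 imitates ωB97M-V/def2-TZVPD; a small network taught at that level on similar steps corrected its electronic energies. Zero-point energy is left out of the electronic energies, and a hydrogen moves in this step. Keep that in mind as you read the next figures. Counting starts at the first minimum, with gas-phase electronic energy. Reaching the saddle point takes a 4.6 kcal/mol barrier. The path was traced from a single initial conformer. The end minus the start comes to -0.3 kcal/mol, and the two count as level. This is one step of the cycle, from a complex treated as formed.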